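`C=C/[CH:4]=[N+:2](\C)[CH2-:7].C[C:1]#[C:9]C(F)F`

A student asks: what does trading the 3-furyl group on C9 for a difluoromethyl group do to this ring closure?

Let us begin with the drawing, taking the difluoromethyl reaction: `C=C/[CH:4]=[N+:2](\C)[CH2-:7].C[C:1]#[C:9]C(F)F>>C=C[C@H:4]1[N:2](C)[CH2:7][C:9](C(F)F)=[C:1]1C`. The 3-furyl reaction uses the alkyne `C[C:1]#[C:9]c1ccoc1` in its place, and both reactions share the partner `C=C/[CH:4]=[N+:2](/[CH2-:7])C`. In that partner, C4 carries a vinyl group, N2 carries a methyl group, and C7 is a methylene end. In the alkyne, C1 carries a methyl group and C9 carries the group that varies. Two bonds form, C4-C1 and C7-C9, and a five-membered ring closes. In the same step C4-N2 drops to a single bond, and the triple bond C1-C9 ends as a double bond. The varied group therefore sits directly on C9, an atom that gains a bond.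

This leaves three questions for us. Which way does the barrier go? What happens at the new bond on C9, and what happens at the new bond on its neighbour C1? Where does each reaction end?

Take the barrier first. Here the level is ωB97M-V/def2-TZVP//B3LYP-D3(BJ)/def2-SVP in the gas phase, energies are told in electronic energy and a barrier is measured from the complex of the two partners, save where something else is named. From the 3-furyl member to the difluoromethyl member the barrier in electronic energy above the complex of the two partners at ωB97M-V/def2-TZVP//B3LYP-D3(BJ)/def2-SVP in the gas phase goes down by 4.0 kcal/mol, from 8.9 kcal/mol to 4.9 kcal/mol.

Now for the transition states, one bond at a time. By bond order is meant the Wiberg bond order in the IAO basis, at B3LYP-D3(BJ)/def2-SVP. We begin at the atom that carries the change, with C7-C9 and the progress of both new bonds: the two members are about the same in the C7-C9 distance, the share of its change in bond order that C4-C1 has made and the share of its change in bond order that C7-C9 has made, all at the transition state.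

C1 stands next to C9, and its new bond to C4 is the one to look at now. C4-C1 at the transition state of the difluoromethyl member, 2.61 Å, is longer than that bond at the transition state of the 3-furyl member, 2.52 Å.

Next, look inside each member. In the 3-furyl structure, C7-C9 at the transition state of the 3-furyl member, 2.37 Å, is shorter than C4-C1, 2.52 Å. On progress, at the transition state of the 3-furyl member, C7-C9 and C4-C1 are about equally far along. In the difluoromethyl structure, C4-C1 at the transition state of the difluoromethyl member, 2.61 Å, is longer than C7-C9, 2.39 Å. Along the path, the transition state is early in both members.

At the far end of the path sit the two ring products. The reaction energy in electronic energy between the minima at the two ends of the path at ωB97M-V/def2-TZVP//B3LYP-D3(BJ)/def2-SVP in the gas phase for the 3-furyl member, -73.6 kcal/mol, is higher than that for the difluoromethyl member, -76.1 kcal/mol.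

Does the C4-C1 distance at the transition state go along with the barrier here?

In this pair the lower barrier in electronic energy above the complex of the two partners at ωB97M-V/def2-TZVP//B3LYP-D3(BJ)/def2-SVP in the gas phase goes with the longer C4-C1 distance at the transition state.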